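`Fc1cccc([N:5]=[N+:3]=[N-:7])c1.C[C:8]1=[CH:2]C1`

Student: How high is the barrier when these two molecules join, and what does the transition state look like?

Let me begin with what a forecaster who saw only the drawn structures thought at first sight. The forecaster pictured a three-atom nitrogen unit adding across the double bond of a three-membered carbon ring in a single event. The forecaster reasoned that the small ring would be relieved as its two alkene carbons go toward tetrahedral geometry. From that relief it expected a large release of energy, and it expected a low barrier to go with that release. The forecaster inferred that the saddle point should come early, and that the new bonds would still be long there. On the two lengths, the forecaster argued that N5 carries the aryl group while C8 carries the methyl group, and it judged that pairing to be the more encumbered one. It mistook the terminal N7 for the more nucleophilic end, which in an azide is the substituted nitrogen, here N5, and thought N7 would bond more readily to the unsubstituted C2. The forecaster therefore expected N7-C2 to be the shorter of the two contacts and N5-C8 the longer.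

Now to the structures themselves, and then to the calculation. To fix the names, partner A is `[N-:7]=[N+:3]=[N:5]c1cccc(F)c1`, which bears N3, N5 and N7, and partner B is `C[C:8]1=[CH:2]C1`, which bears C2 and C8. The labelled reaction is `Fc1cccc([N:5]=[N+:3]=[N-:7])c1.C[C:8]1=[CH:2]C1>>C[C@:8]12C[C@H:2]1[N:7]=[N:3][N:5]2c1cccc(F)c1`. Reading the drawing, N5-C8 forms and N7-C2 forms, and these two new bonds close a ring of five atoms made of N5, N3, N7, C2 and C8. The three-membered carbon ring stays in place in `C[C@:8]12C[C@H:2]1[N:7]=[N:3][N:5]2c1cccc(F)c1`, joined to the new ring along C8-C2, which drops to a single bond, as does N5-N3. The methyl group remains on C8 and the fluorinated aryl group remains on N5.

The question of geometry comes up before any energy. The optimised saddle point has an N5-C8 distance of 2.33 Å at the transition state. Regarding this contact, the forecast of 2.35 Å for N5-C8 came out 0.02 Å too long, which counts as a hit. The other contact, at the unsubstituted carbon, appears as an N7-C2 distance of 2.18 Å. The forecast of 2.10 Å for N7-C2 came out 0.08 Å too short, which counts as a hit. For scale, the finished ring shows an N5-C8 distance of 1.45 Å at the product end of the path and an N7-C2 distance of 1.44 Å.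

What does the motion over the saddle point consist of? The vibrational analysis yields a single imaginary frequency of 373i cm-1, and of the stretching of the two forming bonds in the imaginary mode, N7-C2 makes up 69%.

How much bonding is there at these distances? A word on definitions: charges are IAO charges and bond orders are Wiberg bond orders in the IAO basis, at B3LYP-D3(BJ)/def2-SVP. With that settled, the two contacts appear as N5-C8 with a bond order of 0.21 at the transition state and N7-C2 with a bond order of 0.29. The bonds already present in the partners are N5-N3 with a bond order of 1.40, N7-N3 with a bond order of 2.14 and C8-C2 with a bond order of 1.57. Some charge passes between the molecules as well: partner B has given up 0.07 e of charge at the transition state. As a measure of progress, the two forming bonds have made 25% of their change in bond order on average at the transition state. On where the saddle point lies along the way, the blind forecast that the transition state would be early holds: the saddle point is early.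

Now the energies can be asked about, and a convention is needed: what follows is enthalpy at PBE0-D3(BJ)/def2-TZVP on geometries from B3LYP-D3(BJ)/def2-SVP in the gas phase wherever nothing else is named, with each barrier counted from the complex of the two partners. What does each molecule pay to be bent into shape, and what do the two get back from each other? In that accounting, the 16.1 kcal/mol of electronic energy to distort partner A, the 6.5 kcal/mol of electronic energy to distort partner B and the electronic interaction energy of -13.4 kcal/mol between them add up to the barrier of 9.2 kcal/mol in electronic energy above the separated molecules at B3LYP-D3(BJ)/def2-SVP in the gas phase. Between the two costs, the electronic distortion energy of partner B at B3LYP-D3(BJ)/def2-SVP in the gas phase, 6.5 kcal/mol, is smaller than that of partner A, 16.1 kcal/mol.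

What lies at the other end of the path? The calculation finds a reaction energy in enthalpy between the minima at the two ends of the path at PBE0-D3(BJ)/def2-TZVP//B3LYP-D3(BJ)/def2-SVP in the gas phase that comes to -48.0 kcal/mol.

That leaves your main question, the height of the climb from the complex. The computed profile has a barrier in enthalpy above the complex of the two partners at PBE0-D3(BJ)/def2-TZVP//B3LYP-D3(BJ)/def2-SVP in the gas phase that comes to 15.9 kcal/mol. Against this value, the blind forecast of 11.0 kcal/mol for the barrier in enthalpy above the complex of the two partners at PBE0-D3(BJ)/def2-TZVP//B3LYP-D3(BJ)/def2-SVP in the gas phase came out 4.9 kcal/mol too low.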